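In the nitrone `C=C/[CH:9]=[N+:4](/C)[O-:7]`, a vinyl group sits on C9, which also bears one hydrogen, while N4 carries a methyl group and a formal positive charge and O7 carries a formal negative charge. In the terminal alkyne `CCO[C:8]#[CH:6]`, an ethoxy group sits on C8 through its oxygen, and C6, at the other end of the triple bond, bears one hydrogen. Two bonds form between these molecules: C9-C6 joins the carbon end of the nitrone to the alkyne carbon that bears hydrogen, and O7-C8 joins the oxygen end of the nitrone to the alkyne carbon that bears the ethoxy group. In the same step, the double bond C9-N4 drops to a single bond and the triple bond C6-C8 drops to a double bond. The product `C=C[C@@H:9]1[N:4](C)[O:7][C:8](OCC)=[CH:6]1` has a new five-membered ring made of C9, N4, O7, C8 and C6 and carries no formal charges; C9 is now a stereocentre bonded to C6 and N4, and C8 now bears O7 beside its ethoxy group.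

Of this reaction's class 55 reactions are computed by us and summarised on a card (the numbers of one class's reactions, counted together); each is, as drawn, a 1,3-dipolar cycloaddition of a nitrone to an alkyne; these reactions all pair a nitrone with a terminal alkyne; the card takes, of each reaction, the path that bonds the substituted carbon of the alkyne to the oxygen end of the dipole. At ωB97M-V/def2-TZVP//B3LYP-D3(BJ)/def2-SVP in the gas phase, all energies are electronic; a barrier counts from the separated molecules. The card's median barrier is 10.6 kcal/mol, and eight of ten of its barriers lie between 8.0 kcal/mol and 12.7 kcal/mol. Estimating each member by the median of all the others gives a mean absolute error of 1.5 kcal/mol, and 67% of the members come out within two kcal/mol. For this reaction, left out of the count, the card says 10.5 kcal/mol. This reaction's calculated barrier is 12.8 kcal/mol. Held against the range that eight in ten of the card's barriers fill, this barrier lies at its upper edge, within 0.1 kcal/mol of that end. At 2.3 kcal/mol too low, the estimate's miss is larger than the card's mean error of 1.5 kcal/mol. At the saddle point, the card has C9-C6 between 2.13 Å and 2.20 Å in eight of ten reactions and estimates 2.16 Å; calculated: 2.19 Å; the card has O7-C8 between 2.07 Å and 2.24 Å in eight of ten reactions and estimates 2.16 Å; calculated: 2.18 Å.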